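`[CH:6]#[N+:1][S-:8].C/[CH:3]=[N:4]/C>>C[C@@H:3]1[S:8][N:1]=[CH:6][N:4]1C`

`FC(F)[C:6]#[N+:1][S-:8].C/[CH:3]=[N:4]/C>>C[C@@H:3]1[S:8][N:1]=[C:6](C(F)F)[N:4]1C`

The pair shown is made of two reactions of a single class: each time, from left to right as drawn, a 1,3-dipolar cycloaddition of a nitrile sulfide to an imine.

The hydrogen member and the difluoromethyl member differ in one group: C6 bears a hydrogen atom in the hydrogen member and a difluoromethyl group in the difluoromethyl member. The left-hand side of each reaction holds two separate molecules. One is the nitrile sulfide, in which N1, with a formal positive charge, is triple-bonded to C6 and singly bonded to S8, which carries a formal negative charge. The other, identical in both members, is the imine, with a double bond between C3 and N4 and a methyl group on each of these two atoms. The right-hand side holds one molecule, a five-membered ring of the atoms C3, S8, N1, C6 and N4, and the formal charges on N1 and S8 are gone. The bonds C6-N4 and S8-C3 stand only on the right-hand side. C6-N1, triple on the left-hand side, is a double bond on the right-hand side; N4-C3, double on the left-hand side, is a single bond there. The changed group sits directly on C6, an atom whose bonds change: on the left-hand side at the end of the triple bond to N1, on the right-hand side on the ring carbon between N1 and N4.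

One definition serves both members: right-hand side less left-hand side, taken between the separate, relaxed molecules of the two sides; the level B3LYP-D3(BJ)/def2-SVP and the gas phase are common to the four reaction energies; lower means further towards the negative; at 1.0 kcal/mol or less apart, two reaction energies are too close to call; the four numbers rest on the structures optimised at B3LYP-D3(BJ)/def2-SVP, on which the harmonic frequencies are computed at the same level; in the free energies the temperature is 298.15 K and each molecule is an ideal gas at 1 atm; a product that is one molecule has less free motion than the two reactants had, and only the free energy counts that loss of entropy. In electronic energy the reaction energy of the hydrogen member is -44.4 kcal/mol and that of the difluoromethyl member -49.9 kcal/mol; the difluoromethyl member's reaction energy is the lower of the two, by 5.5 kcal/mol. The hydrogen member's reaction energy in free energy amounts to -28.3 kcal/mol, the difluoromethyl member's to -32.1 kcal/mol: the difluoromethyl member is lower in reaction energy by 3.8 kcal/mol. The difluoromethyl member's reaction energy less the hydrogen member's equals the energy of an exchange on paper, in which the difluoromethyl member's reaction runs forwards and the hydrogen member's backwards. The hydrogen member's reaction energy shifts by +16.1 kcal/mol between electronic energy and free energy; the difluoromethyl member's shifts by +17.8 kcal/mol; the difference between the two changes by 1.7 kcal/mol, from -5.5 kcal/mol to -3.8 kcal/mol. For 71 counted pairs from 58 reactions of the class, the median sizes are 17.4 kcal/mol for the shift of a reaction energy and 0.6 kcal/mol for the change of a difference; in eight pairs out of ten the change stays at 1.9 kcal/mol or less; a lower member can be named in electronic energy in 54 pairs: in free energy the same member is lower in 49, the other in none, and the call is too close in 5; this pair is one of the pairs counted for the class. Looking ahead to the next pair of this class, no correction is applied: the difference in electronic energy is taken over in free energy, and eight times out of ten that misses by 1.9 kcal/mol or less; in 49 of the 54 ranked pairs the lower member stays the same; one reaction energy alone shifts by 17.4 kcal/mol in the median, at least double the 0.6 kcal/mol of a difference; the accuracy of the harmonic treatment is not what these counts test. Held against that rule, this pair's difference changes by 1.7 kcal/mol, within the rule's 1.9 kcal/mol; the difluoromethyl member stays the lower member, in electronic energy and in free energy.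

How often such an estimate holds was counted on some computed cases of the class; for further cases it may hold less often.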